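Begin with what the forecaster could see, and what not: it had the structures, the bonds that change, the level, the medium and the question, and it had no number from the calculation. You get the same view now: `[C@@H]1([N:3](CCC[CH2:7][Br:6])C[C@@H](O)CCN)C[C@@H]([C@]2([C@H](O)[C@H]1O)CC[C@@H]([C@@H](CO2)O)O)N>>NCC[C@@H](C[N+:3]1([C@@H]2C[C@@H]([C@]3(OC[C@H]([C@H](CC3)O)O)[C@H](O)[C@H]2O)N)CCC[CH2:7]1)O.[Br-:6]`. The drawing shows a ring closure in which an amine expels bromide from its own chain. Read the drawing with me. In the reactant, N3 is a neutral nitrogen that carries a chain of four carbons, and the last carbon of that chain, C7, bears Br6. Here N3-C7 forms and C7-Br6 breaks. In the product, N3 carries a positive charge and bromide stands apart as an anion. The product holds a five-membered ring.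

So how high should the barrier be? The forecaster reasoned that a neutral molecule turning into an ion pair brings strong charge separation. It expected the hydroxyl and amino groups nearby to help the departing bromide, and it judged that this should bring the barrier under that of an unassisted case. What about the two lengths? The forecaster expected a strongly stretched carbon-bromine bond, with the hydroxyl groups helping the bromide leave. It reasoned that the ring constraint should keep the new bond from being much shorter.

Now leave the reasoning and open the calculation. The coordinates and energies were taken from the neural network potential OrbMol v2. Keep one convention in mind: the measure is gas-phase electronic energy, from the minimum on the reactant side, save where noted. Set the reactant beside the products and you have a -7.6 kcal/mol reaction energy, from one end of the path to the other, where the products remain together as an ion pair. How high is the climb? The calculated step carries a barrier of 28.7 kcal/mol. The blind forecast of 21.0 kcal/mol for the barrier lies 7.7 kcal/mol under the calculated value. The path began from one starting conformer.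

Next, the bonds themselves. For these, GFN2-xTB supplied the Wiberg bond orders. The two changing bonds show an N3-C7 bond order of 0.35 at the saddle point and a C7-Br6 bond order of 0.51. And the distances? Take the breaking bond, where the optimised structures have C7-Br6 at 1.96 Å at the start of the path and C7-Br6 at 2.56 Å in the transition state. The guess of 2.55 Å for C7-Br6 is 0.01 Å shorter than the calculated value. Now turn to the new bond, which you can read in the same way. The computation gives N3-C7 of length 2.02 Å in the transition structure and N3-C7 at 1.51 Å at the path's end. The blind guess of 2.05 Å for N3-C7 in the transition structure is 0.03 Å longer than the calculated value. The potential stands in for ωB97M-V with def2-TZVPD.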